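The first thought on seeing the structures is of one step: `c1(cc(OC)c(cc1)NC(=O)N[c:4]1[cH:7][cH:2]c2c(c1)C(C)(C)CC(C)(C)S2)[N+]([O-])=O.[CH3:3]>>CC1(CC(C)(C2=C[C:4]([C@@H:7]([CH3:3])[CH:2]=C2S1)NC(=O)Nc1ccc(cc1OC)[N+]([O-])=O)C)C`. The drawing shows an addition of a small carbon radical to a ring carbon of a six-membered aromatic ring. In the substrate, C7 carries a hydrogen and has C4 and C2 as ring neighbours. C4 bears the urea nitrogen. The one bond that forms is C7-C3, and in the product C7 carries both its hydrogen and the methyl group.

The forecaster reasoned that C7 would change from flat to tetrahedral as the ring lost its aromatic character. The forecaster judged that the new sigma bond would roughly pay for that loss, and that the step would be moderately exothermic. An early transition state should come with this, with a long forming bond and little distortion of the ring. The unpaired electron was expected to lie on C4, on C2 and on the carbon para to C7. The forecaster argued that the nitrogen lone pair on C4 could stabilise the adduct radical directly. The forecaster assumed a reference barrier for plain benzene. The spin-stabilising nitrogen, the larger polarisable system and a weak attractive contact between radical and substrate should bring the barrier somewhat below that reference. The forecaster concluded that the forming bond C7-C3 would be slightly long because of the stabilisation.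

Numbers mean gas-phase electronic energy, measured from the separate molecules. The origin of both energies and geometries is OrbMol v2, a neural network potential.

The step carries a -17.8 kcal/mol reaction energy between the isolated, relaxed molecules of both sides. For the height of the saddle point, the calculation yields a barrier that comes to 8.0 kcal/mol. The blind forecast of 8.0 kcal/mol for the barrier proved right to the printed digit. The barrier is that of one initial conformer.

Two ring bonds meet at the attacked carbon. The ring around it offers C4-C7 measuring 1.39 Å in the path's first minimum and C7-C2 measuring 1.38 Å at the reactant end. Then come C4-C7 measuring 1.42 Å at the saddle and C7-C2 measuring 1.41 Å in the transition state. The ring then shows C4-C7 measuring 1.50 Å in the path's last minimum and C7-C2 measuring 1.49 Å at the path's end.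

The bond between the methyl carbon and the ring comes out with a C7-C3 distance of 1.54 Å at the path's end. The same bond shows a C7-C3 length of 2.20 Å in the transition structure. The guess of 2.27 Å for C7-C3 proved 0.07 Å too long. The potential imitates ωB97M-V in def2-TZVPD. A fit to DFT on like steps raised the energy of the separated reactants by four tenths of a kcal/mol.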